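What changes, bond by bond, in the step `COC(=O)C[N:1]=[N+:7]=[N-:4].FC(F)(F)C[C:3]#[CH:5]>>COC(=O)C[n:1]1[n:7][n:4][cH:5][c:3]1CC(F)(F)F`, and what does the calculation give for it?

The ring of atoms in which the bonds change has five members: N1, N7 and N4 of the azide, then C5 and C3 of the alkyne. The step drawn here, read from left to right, is a 1,3-dipolar cycloaddition of an azide to an alkyne.

On the left stand two molecules. One of them, `COC(=O)C[N:1]=[N+:7]=[N-:4]`, is methyl azidoacetate: a methyl ester whose methylene carbon carries the azide chain through N1, with N7 drawn in the middle of that chain bearing a formal positive charge and N4 at its end bearing a formal negative charge. The other, `[CH:5]#[C:3]CC(F)(F)F`, is a terminal alkyne: C5 carries a hydrogen, and C3 carries the trifluoroethyl group, attached through that group's methylene carbon. On the right stands one molecule, `COC(=O)C[n:1]1[n:7][n:4][cH:5][c:3]1CC(F)(F)F`, a triazole. Two bonds form, N1-C3 and N4-C5, and they close the ring. No bond breaks outright. In the drawn ring, N1-N7 drops to a single bond, and C3-C5, a triple bond in the alkyne, is a double bond. The formal charges on N7 and N4 are gone from the product. The drawing joins the azide end that bears the ester arm to the alkyne carbon that bears the trifluoroethyl group, so these two groups stand on neighbouring ring atoms, N1 and C3.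

Each reaction energy is the difference between the separate, relaxed molecules of the two sides: what the product side has, less what the reactant side has; the level is B3LYP-D3(BJ)/def2-SVP in the gas phase, for geometries and harmonic frequencies too; the class is one in which two molecules become one. The correction of this step is +5.2 kcal/mol: its reaction energy is -78.1 kcal/mol in electronic energy and -72.9 kcal/mol with zero-point energy. The correction is a change in zero-point energy, the energy that every vibration keeps even at absolute zero: one molecule made from two has more vibrations than the two had together. Over all 22,029 computed steps in which two molecules become one, whatever their class, none larger than 28 non-hydrogen atoms, the median of the corrections is +4.5 kcal/mol and four in five fall between +3.4 kcal/mol and +5.6 kcal/mol; where no class is known, add 4.5 kcal/mol to the electronic reaction energy and keep a margin of 1.1 kcal/mol. That count is mostly of cycloadditions, though, and a whole class of any kind can lie outside its margin. The 427 steps counted for this class have their median correction at +4.9 kcal/mol, and four in five of the corrections lie between +4.3 kcal/mol and +5.3 kcal/mol; this step lies inside that range. To estimate the reaction energy with zero-point energy of a further step of this class, add 4.9 kcal/mol to its electronic reaction energy and allow 0.6 kcal/mol, that range's farthest reach from its median; it is the correction's spread that the margin measures: how accurate the reaction energy is at this level is another matter. Here the rule by the count of molecules yields -73.6 kcal/mol and the calculation -72.9 kcal/mol: a gap of 0.7 kcal/mol, inside that rule's margin of 1.1 kcal/mol. By the class's rule the estimate is -78.1 kcal/mol plus 4.9 kcal/mol, or -73.2 kcal/mol: a gap of 0.3 kcal/mol to the computed -72.9 kcal/mol, inside that rule's margin of 0.6 kcal/mol; of the two the class's rule lands nearer.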